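`[O:4]=[CH2:7].C[CH2:1][C:8](N)(O)[OH:2]`

Let us draw the ring on the board: C1, C7, O4, H2, O2 and C8, six reacting atoms that close into a ring at the saddle point. The partners are formaldehyde, `[O:4]=[CH2:7]`, and the amino diol `C[CH2:1][C:8](N)(O)[OH:2]`. In the diol C8 carries the ethyl group through C1, an amino group and two hydroxyl groups, and one of these hydroxyl groups is O2 with H2 on it.

We go round the ring. C7-C1 forms, and the ethyl group ends up on the methylene carbon of formaldehyde. C1-C8 breaks, which frees C8 from its carbon chain. H2-O2 breaks and O4-H2 forms, and the hydrogen changes from one oxygen to the other. In the drawn structures C8-O2 rises to a double bond and C7-O4 drops to a single bond. What leaves the ring is `NC(=O)O` on one side and `CCCO` on the other.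

Now we need an energy, and with it a convention: barriers are counted from the separated molecules; unless something else is named they are given in electronic energy, in the gas phase, at B3LYP-D3(BJ)/def2-SVP. The saddle point and the minima on both sides of it were optimised there, and every other level enters as a single point on those structures. Two questions are open. What does a change of level do to the barrier of this one step? And how high does the barrier stand at each of the three levels?

We take the shifts before the barriers. We begin with the level whose name differs from that of the geometry's own level by the missing correction term: going from B3LYP-D3(BJ)/def2-SVP to B3LYP/def2-SVP//B3LYP-D3(BJ)/def2-SVP, in electronic energy in the gas phase, raises the barrier, counted from the separated molecules, by 5.6 kcal/mol. Next we change both parts of the name, and going from B3LYP-D3(BJ)/def2-SVP to ωB97M-V/def2-TZVP//B3LYP-D3(BJ)/def2-SVP, in electronic energy in the gas phase, raises the barrier, counted from the separated molecules, by 12.7 kcal/mol.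

Then the barriers themselves, in the same order of levels. For the level of the geometry the calculation gives a barrier in electronic energy above the separated molecules at B3LYP-D3(BJ)/def2-SVP in the gas phase that comes to 41.0 kcal/mol. Beside it on the board we write a barrier in electronic energy above the separated molecules at B3LYP/def2-SVP//B3LYP-D3(BJ)/def2-SVP in the gas phase that comes to 46.7 kcal/mol. The third entry for this saddle point is a barrier in electronic energy above the separated molecules at ωB97M-V/def2-TZVP//B3LYP-D3(BJ)/def2-SVP in the gas phase that comes to 53.7 kcal/mol.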